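On seeing `COC[NH2+:5][BH3-:7].C/[CH:1]=[N:3]/C>>COC[NH:5][BH2:7].C[CH2:1][NH:3]C`, the forecaster thought that H7 on boron should go to C1 and H5 on nitrogen should go to N3, all in a single cyclic event. The step drawn here, read from left to right, is a transfer of two hydrogens from an amine borane to an imine. Partner A is `[BH3-:7][NH2+:5]COC`, which bears H5, N5, H7 and B7, and partner B is `C/[CH:1]=[N:3]/C`, which bears C1 and N3. As drawn, N5 carries H5 and a methoxymethyl group and is bound to B7, which carries H7. C1 and N3 each bear a methyl group. H5-N3 and H7-C1 form, H5-N5 and B7-H7 break, and C1-N3 drops to a single bond.

What can be argued from the structures alone? The forecaster reasoned that H7 would be hydridic and C1 electrophilic. It reasoned that H5 would be protic and N3 basic. The forecaster thought the methoxymethyl group would make H5 a little more acidic. It thought the methyl groups would make C1 a slightly poorer acceptor of H7. How would the two hydrogens share the work? The forecaster argued that the motion of H7 would lead and that of H5 would lag, since the boron-hydrogen bond should be the weaker one. It expected H7 roughly midway between B7 and C1, with the H7-C1 distance still long. It expected H5 to stay close to N5, with H5-N5 stretched only in part. And the path as a whole? The forecaster reasoned that the changing bonds should be of similar strength and the step moderately exothermic. It concluded that the transition state should sit near the middle of the path. It also put a figure on the expected barrier above the complex.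

Any energy needs a convention before it can be read: energies are given in electronic energy at PBE0-D3(BJ)/def2-TZVP//B3LYP-D3(BJ)/def2-SVP in the gas phase, unless something else is named, and a barrier is counted from the complex of the two partners. How do the two ends of the path compare? The step has a reaction energy in electronic energy between the minima at the two ends of the path at PBE0-D3(BJ)/def2-TZVP//B3LYP-D3(BJ)/def2-SVP in the gas phase that comes to -20.9 kcal/mol. How high is the climb between them, and how much does the answer depend on the method? Keeping the structures of the saddle point and of the minima on both sides as B3LYP-D3(BJ)/def2-SVP gave them, the barrier in electronic energy above the complex of the two partners in the gas phase is 17.6 kcal/mol at B3LYP-D3(BJ)/def2-SVP, 21.8 kcal/mol at B3LYP/6-31G(d), 19.3 kcal/mol at B3LYP-D3(BJ)/6-31G(d), 18.9 kcal/mol at M06-2X/def2-TZVP and 16.0 kcal/mol at PBE0-D3(BJ)/def2-TZVP. The blind forecast of 24.0 kcal/mol for the barrier in electronic energy above the complex of the two partners at PBE0-D3(BJ)/def2-TZVP//B3LYP-D3(BJ)/def2-SVP in the gas phase was 8.0 kcal/mol too high.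

How far from C1 does H7 stand at the transition state? The optimised structures have an H7-C1 distance of 1.11 Å at the product end of the path and an H7-C1 distance of 1.63 Å at the transition state. The forecast of 1.52 Å for H7-C1 was 0.11 Å too short. And where is H5 between N5 and N3? The same structures have an H5-N5 distance of 1.05 Å at the reactant end of the path and an H5-N5 distance of 1.28 Å at the transition state. The forecast of 1.12 Å for H5-N5 was 0.16 Å too short. Beside these stand an H5-N3 distance of 1.30 Å and a B7-H7 distance of 1.33 Å.

What does reaching that geometry cost each molecule? The electronic distortion energy of partner A at B3LYP-D3(BJ)/def2-SVP in the gas phase, 31.1 kcal/mol, is larger than that of partner B, 8.9 kcal/mol. Against this cost the calculation sets an electronic interaction energy of -33.4 kcal/mol between the two distorted partners at the transition state at B3LYP-D3(BJ)/def2-SVP in the gas phase.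

Which atoms carry the motion across the barrier? The crossing has a single imaginary frequency of 1286i cm-1. H5-N5 makes up 44% of the stretching of the four forming and breaking bonds in the imaginary mode, and H5-N3 makes up 41% of the stretching of the four forming and breaking bonds in the imaginary mode. H7-C1 makes up 9% of the stretching of the four forming and breaking bonds in the imaginary mode, and B7-H7 makes up 5% of the stretching of the four forming and breaking bonds in the imaginary mode.

Charges are IAO charges and bond orders are Wiberg bond orders in the IAO basis, at B3LYP-D3(BJ)/def2-SVP. How far have the bonds come by the top of the barrier? The calculation shows a C1-N3 bond order of 1.50 at the transition state and a B7-N5 bond order of 0.92. H5-N3 stands at 42% of its change in bond order, and H5-N5 stands at 42% of its change in bond order. H7-C1 stands at 28% of its change in bond order, and B7-H7 stands at 32% of its change in bond order. The forecast that H7 would lead and H5 would lag does not hold: by these bond orders, H5 is ahead. The four forming and breaking bonds have made 36% of their change in bond order on average. The blind forecast that the transition state would be central does not hold: this is an early transition state.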